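`O=[C:2]([CH:1]=[N+:3]=[N-:5])[CH2:9]c1cccnc1`

C9-C1 has to form, C9-C2 has to break and C1-N3 has to break. That is the heart of `O=[C:2]([CH:1]=[N+:3]=[N-:5])[CH2:9]c1cccnc1>>[N:5]#[N:3].O=[C:2]=[CH:1][CH2:9]c1cccnc1`. The starting material is the diazo ketone `[N-:5]=[N+:3]=[CH:1][C:2](=O)[CH2:9]c1cccnc1`. Reading along the chain, the methylene carbon C9 carries the pyridine ring and is bonded to the carbonyl carbon C2, and C2 is bonded to C1. C1 holds the diazo group, with N3 attached to C1 and N5 at the end of the group; N3 bears the formal positive charge and N5 the formal negative one. The ring has six atoms, one of them nitrogen, and none of its bonds is touched.

The products are `[N:5]#[N:3]` and the ketene `O=[C:2]=[CH:1][CH2:9]c1cccnc1`. In the ketene, C9 is bonded to C1, C2 keeps its oxygen, and C2-C1 rises to a double bond. N3 and N5 leave as one molecule of nitrogen, with N3-N5 rising from a double to a triple bond. So the carbon carrying the ring has to shift from C2 onto the neighbouring C1, and C1 has to give up its nitrogen in the same step.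

That leaves some open questions for anyone planning to use this chemistry. How high is the pass between the two ends? Where along the way does it lie? Does the path stop anywhere in between? And do the bonds change together, or one after the other?

To follow the calculated path, two conventions are needed. What follows is electronic energy at B3LYP-D3(BJ)/def2-SVP in the gas phase wherever nothing else is named, with each barrier counted from the minimum at the reactant end of the path. Also, the bond orders are of Wiberg's kind, in the IAO basis.

On the way up, the atoms to watch are C1, N3 and C9: the carbon that has to give up its nitrogen, the nitrogen that has to leave, and the carbon that has to move. 27% into the stretch of the path in which the bonds change, the electronic energy at B3LYP-D3(BJ)/def2-SVP in the gas phase stands at 41.9 kcal/mol above the minimum at the reactant end of the path; C9-C1 is 2.33 Å long (bond order 0.09), C9-C2 is 1.58 Å long (0.85), C1-N3 is 1.97 Å long (0.44).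

Now the top of the pass. Where does it come? The transition state comes at 38% of the stretch of the path in which the bonds change, and judged by how far the bond changes have come, the transition state is early. How high is it? The reaction has to get over a 43.4 kcal/mol barrier in electronic energy above the minimum at the reactant end of the path at B3LYP-D3(BJ)/def2-SVP in the gas phase. Beside it stands a 33.8 kcal/mol barrier in electronic energy above the minimum at the reactant end of the path at ωB97M-V/def2-TZVP//B3LYP-D3(BJ)/def2-SVP in the gas phase.

Does anything come to rest between the two ends, a species with a minimum of its own? The path has a single stage.

Beyond the top, the thing to look at is the migrating carbon, with C9 on its way across from C2 to C1. 75% into the stretch of the path in which the bonds change, the electronic energy at B3LYP-D3(BJ)/def2-SVP in the gas phase stands at 21.9 kcal/mol above the minimum at the reactant end of the path; C9-C1 is 1.86 Å long (bond order 0.66), C9-C2 is 1.98 Å long (0.23), C1-N3 is 2.68 Å long (0.01).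

That leaves the sequence. Does the nitrogen go on the same schedule as the carbon shift? Each bond can be placed by the point on the path where it is midway through its change: C1-N3 reaches half of its change at 18% of the stretch of the path in which the bonds change; C9-C1 reaches half of its change at 63% of that stretch; C9-C2 reaches half of its change at 58% of that stretch. Setting the nitrogen link against each of the two carbon links, along the path C1-N3 changes before C9-C1, and along the path C1-N3 changes before C9-C2.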